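A: Start from the drawing, `[H]/N=[C:9](/[N:5]=[C:8](/C)[C:2](C)=[O:1])[NH2:4]`. C2 is a ketone carbon with a methyl group and O1 on it. Next to it stands C8, an imine carbon with its own methyl group, doubly bonded to N5. N5 is joined to C9, and C9 bears the amino nitrogen N4 and an imino nitrogen with one hydrogen.

B: And the product?

A: `C[C:2]1([NH2:4])[O:1][C:8]1(C)[N:5]=[C:9]=N`. C2-N4 forms and C9-N4 breaks, so the amino group moves from one carbon to the other. C8-O1 forms, so a ring of three atoms closes from C2, O1 and C8. C2-O1 drops to a single bond, C8-N5 drops to a single bond, and C9-N5 rises to a double bond. The reacting atoms make a ring of six.

B: What would one expect from that alone?

A: The forecaster reasoned that the amino nitrogen would add to the ketone carbon at the outset, since the two groups stand in a five-membered relationship. It reasoned that O1 would attack C8 only once it had become alkoxide-like, and that the leaving fragment would depart only then. So it expected C2-N4 to change ahead of C9-N4, and it expected a path in two stages through a single transition state. The forecaster judged the product to be unfavourable against the conjugated starting material, so it expected a transition state that resembles the product. It expected a large barrier as well, since three bonds reorganise and a small ring is built.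

B: Then let us walk the path. What are the conventions?

A: On the energies, what follows is electronic energy at B3LYP-D3(BJ)/def2-SVP in the gas phase wherever nothing else is named, with each barrier counted from the minimum at the reactant end of the path. On the bonds, the bond orders are of Wiberg's kind, in the IAO basis.

B: Take a point in the middle of the stretch and look at the amino nitrogen between its two carbons, and at O1 facing C8.

A: There the calculation gives the following state of the molecule: 49% into the stretch of the path in which the bonds change, the electronic energy at B3LYP-D3(BJ)/def2-SVP in the gas phase stands at 31.2 kcal/mol above the minimum at the reactant end of the path; C2-N4 is 1.76 Å long (bond order 0.51), C8-O1 is 2.19 Å long (0.14), C9-N4 is 1.51 Å long (0.88).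

B: Where does the top of the path lie?

A: According to the calculation, the transition state comes at 71% of the stretch of the path in which the bonds change. On the position: the blind forecast that the transition state would be late holds: judged by how far the bond changes have come, the transition state is late.

B: How high is it?

A: The calculation gives a barrier of 42.2 kcal/mol in electronic energy above the minimum at the reactant end of the path at B3LYP-D3(BJ)/def2-SVP in the gas phase. With the second functional on the same geometry it gives a barrier of 44.0 kcal/mol in electronic energy above the minimum at the reactant end of the path at ωB97M-V/def2-TZVP//B3LYP-D3(BJ)/def2-SVP in the gas phase. On the height: the blind forecast of 50.0 kcal/mol for the barrier in electronic energy above the minimum at the reactant end of the path at B3LYP-D3(BJ)/def2-SVP in the gas phase came out 7.8 kcal/mol too high.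

B: Now the sequence of the two new bonds.

A: The calculation says that along the path C2-N4 changes before C8-O1.

B: And the amino nitrogen's new bond against its old one?

A: On that pair: the blind forecast that C2-N4 would change before C9-N4 along the path has the numbers leaning in its favour: they put C2-N4 ahead, though not by enough on every measure for a firm call.

B: Does the path fall into separate parts?

A: On the shape of the path: the forecast that the path would run in two stages does not hold: along the path the bonds change in one stage.

B: Finish at the product end. Look at the three-membered ring and at the gap between C9 and N4.

A: At the close of the stretch, 99% into the stretch of the path in which the bonds change, the electronic energy at B3LYP-D3(BJ)/def2-SVP in the gas phase stands at 27.0 kcal/mol above the minimum at the reactant end of the path; C2-N4 is 1.43 Å long (bond order 1.02), C8-O1 is 1.45 Å long (0.86), C9-N4 is 2.42 Å long (0.08).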